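Let us begin with what the forecaster could see: the structures, the bonds that change, the level and the medium. It could see no number from the calculation. We write the step on the board: `O=c1o[cH:1][cH:8][cH:9][cH:3]1.c1coc([C:6]#[CH:2])c1>>O=C1O[C@H:1]2[CH:8]=[CH:9][C@@H:3]1[C:6](c1ccco1)=[CH:2]2`. As drawn, from left to right, this step is a Diels-Alder reaction of a 2-pyrone with an alkyne. Partner A is `O=c1[cH:3][cH:9][cH:8][cH:1]o1`, which bears C1, C3, C8 and C9, and partner B is `[CH:2]#[C:6]c1ccco1`, which bears C2 and C6.

We read the drawing together. C1 carries the ring oxygen, and C3 is joined to the carbonyl carbon. On the alkyne, C6 bears the furan ring and C2 bears a hydrogen. Two bonds form, C3-C6 and C1-C2. In the six-membered carbon ring of the product, C9-C8 rises to a double bond, while C8-C1 and C3-C9 each drop to a single bond and C6-C2 drops from a triple to a double bond. The ring oxygen and the carbonyl carbon stay on as a bridge between C1 and C3.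

The forecaster reasoned that an alkyne with a weakly activating ring on it would be a sluggish partner, and that partner A would have to give up the stabilization of its ring. The forecaster inferred a figure for the barrier above the complex from these two costs. It expected C1-C2 to be the shorter forming bond, since the terminal carbon should approach more closely. It expected C3-C6 to trail, since forming a bond at the substituted carbon should be less favourable. It pictured both forming bonds as long at the saddle point. The forecaster concluded that the transition state would be central, since bond formation should have begun at both ends.

Now we open the calculation and go to the saddle point, which has a single imaginary frequency of 457i cm-1. The path has a single stage. The optimised structure has C3-C6 measuring 2.91 Å at the transition state. The forecast of 2.40 Å for C3-C6 was 0.51 Å too short. At the other new bond we have C1-C2 measuring 1.89 Å. The forecast of 2.20 Å for C1-C2 was 0.31 Å too long. The path ends with C3-C6 measuring 1.53 Å at the product end of the path and C1-C2 measuring 1.52 Å.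

How far have the bonds come at that point? By bond order is meant the Wiberg bond order in the IAO basis, by charge the IAO charge, at B3LYP-D3(BJ)/def2-SVP. The bond order of C3-C6 at the transition state, 0.13, is smaller than that of C1-C2, 0.53. C3-C6 has made 14% of its change in bond order at the transition state, and C1-C2 has made 53% of its change in bond order. On average the two forming bonds stand at 33% of their change in bond order. The blind forecast that the transition state would be central does not hold: the saddle point is early. Along the path C3-C6 lags behind C1-C2. Turning to the motion across the saddle point, C3-C6 makes up 8% of the stretching of the two forming bonds in the imaginary mode, and C1-C2 makes up 92% of the stretching of the two forming bonds in the imaginary mode.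

Let us look inside each partner as well. In the ring of partner A we read a C9-C8 bond order of 1.42 at the transition state, a C8-C1 bond order of 1.26 and a C3-C9 bond order of 1.48. Between the two alkyne carbons stands a C6-C2 bond order of 2.30.

Which way does charge travel between the two molecules? We put the frontier orbitals on the board. The gap from the HOMO of partner A to the LUMO of partner B at B3LYP-D3(BJ)/def2-SVP, 5.8 eV, is larger than the gap from the HOMO of partner B to the LUMO of partner A at B3LYP-D3(BJ)/def2-SVP, 4.3 eV. At the saddle point, partner B has given up 0.10 e of charge at the transition state, and partner A has taken up 0.10 e of charge at the transition state.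

Now we come to the energies, and we fix our convention. Barriers are counted from the complex of the two partners; unless something else is named they are given in electronic energy, in the gas phase, at ωB97M-V/def2-TZVP//B3LYP-D3(BJ)/def2-SVP. What does it cost to bend the two molecules into this geometry? The electronic distortion energy of partner A at B3LYP-D3(BJ)/def2-SVP in the gas phase, 19.5 kcal/mol, is larger than that of partner B, 10.3 kcal/mol. Against that bill stands an electronic interaction energy of -12.6 kcal/mol between the two distorted partners at the transition state at B3LYP-D3(BJ)/def2-SVP in the gas phase. The step as a whole comes with a reaction energy in electronic energy between the minima at the two ends of the path at ωB97M-V/def2-TZVP//B3LYP-D3(BJ)/def2-SVP in the gas phase that comes to -34.7 kcal/mol.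

How high is the barrier itself? Keeping the structures of the saddle point and of the minima on both sides as B3LYP-D3(BJ)/def2-SVP gave them, the barrier in electronic energy above the complex of the two partners in the gas phase is 24.8 kcal/mol at B3LYP-D3(BJ)/def2-SVP, 23.7 kcal/mol at B3LYP/6-31G(d), 23.3 kcal/mol at B3LYP-D3(BJ)/6-31G(d), 26.1 kcal/mol at B3LYP-D3(BJ)/def2-TZVP and 31.4 kcal/mol at ωB97M-V/def2-TZVP. The blind forecast of 25.0 kcal/mol for the barrier in electronic energy above the complex of the two partners at ωB97M-V/def2-TZVP//B3LYP-D3(BJ)/def2-SVP in the gas phase was 6.4 kcal/mol too low.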